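What does the step `C[C:7](C)=[N+:6]=[N-:3].COC(=O)C[C:9]#[CH:5]>>COC(=O)C[C:9]1=[CH:5][N:3]=[N:6][C:7]1(C)C` build between its labelled atoms, and which bonds does it alter? C7 of the diazo compound carries two methyl groups and is doubly bonded to N6, which has a formal positive charge and is in turn doubly bonded to the terminal N3, which has a formal negative charge. In the alkyne, C5 is the terminal carbon and bears one hydrogen, while C9 bears a methylene group, and that methylene is attached to the carbonyl carbon of the ester group. As drawn, from left to right, this step is a 1,3-dipolar cycloaddition of a diazo compound to an alkyne. On the right stands one neutral molecule, a five-membered ring whose atoms run C7, N6, N3, C5, C9 and back to C7. Two bonds form: C7-C9 joins the dimethyl-substituted carbon to the inner alkyne carbon, and N3-C5 joins the terminal nitrogen to the terminal alkyne carbon. No bond breaks as drawn. C7-N6 drops to a single bond, and C9-C5 drops to a double bond. The formal charges on N6 and N3 are gone from the product. C7 ends with four single bonds, two of them to methyl carbons. The side chain with the ester group stands on C9, next to C7, and the ring hydrogen stands on C5, next to N3. By reaction energy is meant the difference between the separate, relaxed molecules of the two sides; all energies are electronic energies in the gas phase; one set of geometries, optimised at B3LYP-D3(BJ)/def2-SVP, serves both levels. At B3LYP-D3(BJ)/def2-SVP this step's reaction energy is -58.5 kcal/mol; at ωB97M-V/def2-TZVP it is -61.7 kcal/mol, a shift of -3.2 kcal/mol. Within the class, over 479 counted steps, the same change of level shifts the reaction energy by -2.4 kcal/mol in the median, by -4.2 kcal/mol to -0.6 kcal/mol in eight of ten; this step, one of those counted, lies inside that span. For a further step in this class, the class's rule gives that step's reaction energy at ωB97M-V/def2-TZVP as the one at B3LYP-D3(BJ)/def2-SVP less 2.4 kcal/mol; 1.8 kcal/mol is the margin, that span's farthest reach from its median; such a margin covers the move from one level to the other and says nothing of the error left at the second. Worked on this step, -58.5 kcal/mol less 2.4 kcal/mol makes -60.9 kcal/mol; the value computed at ωB97M-V/def2-TZVP is -61.7 kcal/mol; the two values lie 0.8 kcal/mol apart, inside the margin.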